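`C[C:6]1(C)[CH2:5][CH2:7][CH2:1]1`

How much does the barrier for splitting this four-membered ring depend on the calculation behind it, and what should I allow on the next step of its kind?

Let us begin with the drawing. Two methyl groups sit on C6, and C5, C7 and C1 are methylene carbons, each bearing two hydrogens: `C[C:6]1(C)[CH2:5][CH2:7][CH2:1]1>>C[C:6](C)=[CH2:5].[CH2:7]=[CH2:1]`. Sorted by what happens to the bonds, this step stands with steps that start from one molecule, from two public data sets, recomputed alike, in which likewise two carbon-carbon bonds break and two carbon-carbon single bonds become double bonds. In the steps of one class the same bonds change and the same ones share an atom; the members have at most 10 non-hydrogen atoms.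

The reactant, `C[C:6]1(C)[CH2:5][CH2:7][CH2:1]1`, is a cyclobutane whose ring runs from C6 through C5, C7 and C1 back to C6. C6 holds four carbon neighbours, the two methyl groups and the ring atoms C5 and C1, and carries no hydrogen. Two opposite edges of that ring are the bonds that break: C6-C1 and C5-C7. C6-C5 rises to a double bond and C7-C1 rises to a double bond. The one molecule becomes two, and no ring remains. What is new is a pair of alkenes: isobutene, `[CH2:5]=[C:6](C)C`, with both methyl groups on C6 and a terminal methylene at C5, and ethene, `[CH2:7]=[CH2:1]`, with a methylene at each of C7 and C1.

Electronic energies in the gas phase, barriers from the minimum at the reactant end of the path; both levels on geometries from B3LYP-D3(BJ)/def2-SVP. +2.3 kcal/mol: by so much this step's barrier moves from M06-2X/def2-TZVP, 95.3 kcal/mol, to ωB97M-V/def2-TZVP, 97.6 kcal/mol. Eight of ten of the 67 steps of its class computed alike show a move between -0.6 kcal/mol and +3.0 kcal/mol, with a median of +2.1 kcal/mol: this step lies inside that span. Here the allowance outweighs the class's median move, +2.1 kcal/mol; for a next step of this class computed alike, add the class's median to its barrier at M06-2X/def2-TZVP and allow 2.7 kcal/mol either way for the barrier at ωB97M-V/def2-TZVP: the sum lay that near in eight of ten or more of the steps counted. Taken as it is, this step's barrier at M06-2X/def2-TZVP misses the one at ωB97M-V/def2-TZVP by 2.3 kcal/mol; adding the median gives 97.4 kcal/mol and leaves 0.2 kcal/mol: within the allowance. This step is itself among the 67 steps counted.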